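In `Clc1cccc(/[CH:7]=[CH:4]/[CH:1]=[CH:9]\[CH:5]=[CH:2]/[CH:3]=[CH2:11])c1>>Clc1cccc([C@@H:7]2[CH2:11]\[CH:3]=[CH:2]/[CH:5]=[CH:9]\[CH:1]=[CH:4]/2)c1` the one bond to be made is C11-C7, and none has to break. The rest is a shift along the chain: C11-C3, C2-C5, C9-C1 and C4-C7 each drop to a single bond, and C3-C2, C5-C9 and C1-C4 each rise to a double bond.

The two atoms that meet are the ends of the chain. C11 is a methylene end with two hydrogens; C7 carries one hydrogen and the meta-chlorophenyl group, the one substituent on the chain. The product is a ring of eight carbons with three double bonds inside it.

In what follows, by bond order is meant the Wiberg bond order in the IAO basis, by charge the IAO charge, at B3LYP-D3(BJ)/def2-SVP. How close are the two ends at the crest of the path? How far has the new bond come there, and how far have the bonds of the chain moved?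

At the saddle point the optimised structure has C11-C7 measuring 2.27 Å at the transition state, and the finished ring has C11-C7 measuring 1.54 Å at the product end of the path. The new bond shows a bond order of 0.33 for C11-C7 at the transition state, and C11-C7 has covered 30% of the way to its product bond order. Of the bonds drawn double in the tetraene, the two that reach the reacting carbons show a bond order of 1.50 for C11-C3 and a bond order of 1.41 for C4-C7. The two in the middle of the chain show a bond order of 1.45 for C2-C5 and a bond order of 1.44 for C9-C1. The bonds drawn single there show a bond order of 1.38 for C3-C2, a bond order of 1.39 for C5-C9 and a bond order of 1.41 for C1-C4.

The two ends carry different groups, which raises a further question: what happens to the charge on each? The methylene end has a charge of -0.26 e on C11 at the reactant end of the path and then a charge of -0.24 e on C11 at the transition state. The substituted end has a charge of -0.11 e on C7 at the reactant end of the path and then a charge of -0.10 e on C7 at the transition state.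

Where between reactant and product does the saddle point lie? This is an early transition state.

The height of the step and its end remain. For the energies, unless the sentence names something else, read every energy as free energy (low modes after Grimme, 1 M) at ωB97M-V/def2-TZVP on geometries from B3LYP-D3(BJ)/def2-SVP in the gas phase and every barrier as measured from the reactant at its lowest located minimum. The step drawn here, read from left to right, is an 8 pi electrocyclic ring closure of an octatetraene. The barrier is counted from the lowest conformer of the tetraene; the reactant end of the computed path is a coiled form of the chain that lies above that conformer, so a height counted from that end is smaller and is not the barrier of the reaction.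

How high is the step? The calculation gives a barrier of 18.2 kcal/mol above the reactant at its lowest located minimum, in free energy (low modes after Grimme, 1 M) at ωB97M-V/def2-TZVP//B3LYP-D3(BJ)/def2-SVP in the gas phase. And where does it end? The ring closes with a reaction energy of -7.0 kcal/mol between the reactant and the product, each at its lowest located minimum, in free energy (low modes after Grimme, 1 M) at ωB97M-V/def2-TZVP//B3LYP-D3(BJ)/def2-SVP in the gas phase.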